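The bonds to be made and changed carry their labels in the reaction `CO[C:4](C)=[C:7]=O.C[CH:2]=[O:5]>>CO[C@:4]1(C)[C:7](=O)[O:5][C@@H:2]1C`. Two bonds form, C4-C2 and C7-O5. C4-C7 drops to a single bond, and C2-O5 drops to a single bond as well. Every atom of `CO[C:4](C)=[C:7]=O` and `C[CH:2]=[O:5]` is found again in `CO[C@:4]1(C)[C:7](=O)[O:5][C@@H:2]1C`. In the ketene, C4 bears a methoxy group and a methyl group, and C7 carries a terminal oxygen, which remains on it as the carbonyl oxygen of the product. In the aldehyde, C2 bears a methyl group and one hydrogen. The new ring runs through C4, C7, O5 and C2. The product holds a four-membered ring. The step drawn here, read from left to right, is a [2+2] cycloaddition of a ketene with a carbonyl compound to a beta-lactone.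

How high does the path climb between the separated molecules and this ring? Once that saddle point is located, how many different numbers can correctly be called its barrier, and how far apart do they lie? What does each change in the kind of energy do to the number, and in which direction?

What follows is electronic energy at ωB97M-V/def2-TZVP on geometries from B3LYP-D3(BJ)/def2-SVP in the gas phase wherever nothing else is named, with each barrier counted from the separated molecules. Bare electronic energy is the starting point: the saddle point has a barrier in electronic energy above the separated molecules at ωB97M-V/def2-TZVP//B3LYP-D3(BJ)/def2-SVP in the gas phase that comes to 19.5 kcal/mol. Vibrations enter with the next kind of energy, and the same saddle point has a barrier in electronic energy with zero-point energy above the separated molecules at ωB97M-V/def2-TZVP//B3LYP-D3(BJ)/def2-SVP in the gas phase that comes to 20.9 kcal/mol. Enthalpy comes next, with a barrier in enthalpy above the separated molecules at ωB97M-V/def2-TZVP//B3LYP-D3(BJ)/def2-SVP in the gas phase that comes to 19.9 kcal/mol. Free energy is the next kind, and the calculation places the saddle point at a barrier in free energy (harmonic, 1 atm) above the separated molecules at ωB97M-V/def2-TZVP//B3LYP-D3(BJ)/def2-SVP in the gas phase that comes to 33.7 kcal/mol. Going from electronic energy to free energy (harmonic, 1 atm) at B3LYP-D3(BJ)/def2-SVP in the gas phase raises the barrier, counted from the separated molecules, by 14.3 kcal/mol.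

The vibrations can be treated in a second way. The treatment of low modes after Grimme gives each vibration an entropy between that of a harmonic oscillator and that of a free rotor, the softer the vibration, the closer to the rotor, while zero-point energy and enthalpy stay harmonic. With this treatment the saddle point has a barrier in free energy (low modes after Grimme, 1 atm) above the separated molecules at ωB97M-V/def2-TZVP//B3LYP-D3(BJ)/def2-SVP in the gas phase that comes to 33.9 kcal/mol. The standard state is the remaining choice. The harmonic treatment then brings a barrier in free energy (harmonic, 1 M) above the separated molecules at ωB97M-V/def2-TZVP//B3LYP-D3(BJ)/def2-SVP in the gas phase that comes to 31.8 kcal/mol. The treatment of low modes brings a barrier in free energy (low modes after Grimme, 1 M) above the separated molecules at ωB97M-V/def2-TZVP//B3LYP-D3(BJ)/def2-SVP in the gas phase that comes to 32.1 kcal/mol.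

The step has a reaction energy of -39.0 kcal/mol in electronic energy between the minima at the two ends of the path at ωB97M-V/def2-TZVP//B3LYP-D3(BJ)/def2-SVP in the gas phase. The path shows a reaction energy of -35.7 kcal/mol in electronic energy between the minima at the two ends of the path at B3LYP-D3(BJ)/def2-SVP in the gas phase.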